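The bonds to be made in `C/[C:8](N)=[N:9]/[C:5](N)=[CH:3]\C>>C[C:8]1(N)[N:9]2[C:5]1(N)[CH:3]2C` are C5-C8 and C3-N9, and the bonds to be reduced in order are C5-C3 and C8-N9. The class of this step gathers steps that start from one molecule, drawn from a public data set and recomputed at one level, in each of which, as here, a carbon-carbon bond forms, a carbon-nitrogen bond forms, a carbon-carbon double bond becomes a single bond and a carbon-nitrogen double bond becomes a single bond. In the steps of one class the same bonds change and the same ones share an atom; the members have at most 9 non-hydrogen atoms. The reactant is one open-chain molecule whose backbone runs C8, N9, C5, C3, with a double bond between C8 and N9 and a second double bond between C5 and C3. C8 bears a methyl group and an amino group. C5 bears an amino group as well and is linked through a single bond to N9, which has C8 and C5 as its two neighbours. C3, at the other end of the backbone, bears one hydrogen and a methyl group. The new bond C5-C8 joins the two carbons on either side of N9, and the new bond C3-N9 joins the end carbon to the nitrogen. C5-C3 drops to a single bond, and C8-N9 drops to a single bond. The product is a bicycle of two three-membered rings, one of C5, C8 and N9 and one of C3, C5 and N9, with N9 and C5 common to both. N9 now bears three carbons, and C5 and C8 each bear four single bonds. In this class one molecule passes through the saddle point; its barriers here are measured from the minimum at the reactant end of the path, at B3LYP-D3(BJ)/def2-SVP, gas phase, on that level's own geometries and harmonic frequencies. To the electronic barrier is added the change in zero-point energy, the energy that a molecule's vibrations keep even at absolute zero. With zero-point energy the barrier of this step reads 85.7 kcal/mol, in electronic energy 87.9 kcal/mol: they differ by the correction, -2.2 kcal/mol. Over 77 counted steps of the class: a median correction of -1.9 kcal/mol, -2.8 kcal/mol to -0.5 kcal/mol for four in five; this step's correction lies inside that range. An estimate for a further step of the class: its electronic barrier with 1.9 kcal/mol taken off, give or take 1.4 kcal/mol; at least four counted steps in five bear that out. What the median correction gives here, 86.0 kcal/mol, misses the computed 85.7 kcal/mol by 0.3 kcal/mol: inside the margin.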